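In `C[c:7]1[n:6][n:9][n:1](-c2cccc(-c3ccccn3)c2)[n:5]1>>C[C:7]#[N+:5][N-:1]c1cccc(-c2ccccn2)c1.[N:6]#[N:9]`, what becomes of the bonds C7-N6, N1-N9, C7-N5 and N9-N6, and what barrier does the step carry? As drawn, from left to right, this step is a loss of dinitrogen from a 2,5-disubstituted tetrazole to a nitrile imine.

C7-N6 and N1-N9 have to break, and these are the two bonds lost in the step. C7-N5 and N9-N6 lie between atoms that are already neighbours in the ring, so neither of them is a new bond between separate atoms.

The reactant is a five-membered ring of one carbon and four nitrogens, read round as C7, N6, N9, N1, N5. C7 bears a methyl group and has N6 and N5 as its ring neighbours. N1 bears the aryl group and has N9 and N5 as its ring neighbours. N5, N6 and N9 bear no substituent, and the reactant as drawn carries no formal charge. The aryl group is a benzene ring joined to N1 through one of its carbons; with one ring carbon between, that benzene ring carries a pyridine ring, attached through the carbon next to the pyridine nitrogen. The methyl group, the benzene ring and the pyridine ring hold none of the bonds that change.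

Breaking C7-N6 and N1-N9 cuts the ring at two places and divides its five atoms into two parts: the chain of C7, N5 and N1, and the pair of N6 and N9. The chain is `C[C:7]#[N+:5][N-:1]c1cccc(-c2ccccn2)c1`. New in it are the triple bond C7-N5, a formal positive charge on N5 and a formal negative charge on N1, which keeps the aryl group, while C7 keeps the methyl group. The pair is `[N:6]#[N:9]`, dinitrogen, in which N9-N6 is a triple bond.

Both barriers count from the reactant at its lowest located minimum, at B3LYP-D3(BJ)/def2-SVP, with geometries and harmonic frequencies of that level, as an ideal gas at 298.15 K and 1 atm; in this class one molecule passes through the saddle point. The Gibbs free energy of activation is the electronic barrier plus the changes in zero-point energy and thermal enthalpy, plus the entropy term, which is minus the temperature times the change in entropy. In electronic energy 39.5 kcal/mol, in free energy 34.7 kcal/mol: this reaction's correction comes to -4.8 kcal/mol. One molecule keeps its translation and nearly all its rotation: the entropy term alone comes to -1.8 kcal/mol. Four in five of 197 counted reactions of the class show a correction from -5.0 kcal/mol to -4.1 kcal/mol, median -4.7 kcal/mol; here it lies inside that range. A margin of 0.6 kcal/mol around the electronic barrier less 4.7 kcal/mol took in at least four in five of these reactions: keep it for a further reaction. What the median correction gives here, 34.8 kcal/mol, misses the computed 34.7 kcal/mol by 0.1 kcal/mol: inside the margin.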